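`C=[C:8]=[CH2:7].[H]/N=[CH:1]\[C:6](=O)CN`

The bonds C7-C6, C8-C1, C6-C1 and C7-C8 are the ones to settle in `C=[C:8]=[CH2:7].[H]/N=[CH:1]\[C:6](=O)CN>>[H]/N=[CH:1]\[C:8](=C)[CH2:7][C:6](=O)CN`: what becomes of each of them as the two molecules meet, and what barrier does the step carry? The bonds that change in this step: two carbon-carbon bonds form, a carbon-carbon bond breaks and a carbon-carbon double bond becomes a single bond; the members of its class, steps that start from two molecules, drawn from a public data set and recomputed here, share this pattern. The class takes in which changing bonds share an atom and leaves out all else in a structure; in size the members go up to 10 non-hydrogen atoms. One molecule is allene, three carbons in a row joined by two double bonds. C8 is its central carbon and bears no hydrogen, and C7 is one of its two methylene ends. The other molecule is an open chain of three carbons with a nitrogen at each end. C1 bears one hydrogen and a double bond to the imine nitrogen, which carries a hydrogen of its own. C6 is a ketone carbon: it bears a double bond to oxygen and an aminomethyl group, and a single bond joins it to C1. That bond, C6-C1, breaks. C7 joins C6 in the new bond C7-C6, and C8 joins C1 in the new bond C8-C1. C7-C8 drops to a single bond. At the saddle point the reacting atoms C1, C6, C7 and C8 form a ring of four atoms. The product `[H]/N=[CH:1]\[C:8](=C)[CH2:7][C:6](=O)CN` is an open chain in which C8 bears the imine carbon C1, the methylene carbon C7 and a double bond to the other methylene end. C7 now stands as a methylene group between C8 and the ketone carbon C6. One level throughout, B3LYP-D3(BJ)/def2-SVP, geometries and harmonic frequencies included; 298.15 K, ideal gases at 1 atm each; in this class two molecules meet at the saddle point; each barrier is taken from the separated molecules. From electronic to Gibbs free energy a barrier adds three changes: zero-point energy, thermal enthalpy, and entropy times minus the temperature. A correction of +12.9 kcal/mol leads from this step's barrier of 58.7 kcal/mol in electronic energy to 71.6 kcal/mol in free energy. At the saddle point the two partners travel and tumble as one body; the free motion that is lost shows in the entropy term, +13.1 kcal/mol by itself. Four in five of 186 counted steps of the class show a correction from +12.2 kcal/mol to +15.2 kcal/mol, median +13.8 kcal/mol; this step's correction lies inside that range. For a further step of the class: its electronic barrier plus 13.8 kcal/mol, margin 1.6 kcal/mol: enough in at least four of five counted steps. Here: 72.5 kcal/mol by the sum, 71.6 kcal/mol by the calculation: 0.9 kcal/mol apart, inside the margin.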